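The forecaster could see the structures. It could see which bonds change, and it could see the level and the medium. It could see no number of the calculation. So I begin with the structures too, and I read them before anything else.

The step as drawn: `C[C@@H]1[C@@H](C=O)[C@@:3]2(C)[N:5]=[CH:1][C@@H:7]1[N:2]=[N:6]2>>C[C@@H]1[C@@H](C=O)[C:3](C)=[N:5][CH:1]=[CH:7]1.[N:2]#[N:6]`.

As drawn, from left to right, this step is a retro-Diels-Alder loss of dinitrogen from the bicyclic adduct of an azine and an alkene.

I read the left side atom by atom. The reactant holds a six-membered ring with one nitrogen in it. C3 carries a methyl group. C3 is bonded to N5, to N6 and to the ring carbon that bears the formyl group. C7 is bonded to C1, to N2 and to the ring carbon that bears the other methyl group. N5 and C1 share a double bond. N2 and N6 share a double bond too, and that pair bridges C3 and C7.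

Now the right side. The bridge leaves as dinitrogen. The ring stays. So two bonds break: C3-N6 and N2-C7. C3-N5 rises to a double bond. C7-C1 rises to a double bond. C1-N5 drops to a single bond. N2-N6 rises to a triple bond. I commit to that list and move on.

What would someone make of this with no numbers at hand? The forecaster reasoned that the step would be driven by the very stable nitrogen molecule and by the conjugation gained in the ring. It reasoned that this loss of nitrogen would cost less than a comparable change in a pure hydrocarbon, and it guessed one figure for the barrier from there.

Then the two breaking bonds. The forecaster thought that they would differ. It reasoned that a stretching C3-N6 would leave an electron deficiency at C3. The methyl group and the incipient double bond to N5 should stabilise that deficiency. It expected C3-N6 to run ahead and to be the longer of the two at the transition state. It judged that C7 was a secondary carbon and that N2-C7 would lag slightly. From this it guessed a length for each bond.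

One more thing was expected, the place of the transition state on the path. The forecaster reasoned that a strongly exothermic release of a triple-bonded diatomic would put the transition state early.

Now the calculation, one item at a time. The saddle point has a single imaginary frequency of 499i cm-1. The path runs in one stage.

I start with C3-N6. The reactant has a C3-N6 distance of 1.52 Å at the reactant end of the path. The optimised saddle point has a C3-N6 distance of 1.83 Å at the transition state. The forecast of 2.15 Å for C3-N6 came out 0.32 Å too long.

Now the other breaking bond. N2-C7 begins with an N2-C7 distance of 1.51 Å at the reactant end of the path. The saddle point gives it an N2-C7 distance of 1.83 Å at the transition state. The forecast of 2.05 Å for N2-C7 came out 0.22 Å too long.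

I set the two side by side: C3-N6 at the transition state, 1.83 Å, and N2-C7, 1.83 Å, are about the same. What does the motion of the saddle point do with them? C3-N6 makes up 44% of the stretching of the two breaking bonds in the imaginary mode, and N2-C7 makes up 56% of the stretching of the two breaking bonds in the imaginary mode.

Lengths are one measure, and bond orders are the next. Bond orders are Wiberg bond orders in the IAO basis and charges are IAO charges, at B3LYP-D3(BJ)/def2-SVP. The breaking bonds stand at a C3-N6 bond order of 0.56 at the transition state and an N2-C7 bond order of 0.58. Around the ring the calculation has a C3-N5 bond order of 1.25, a C7-C1 bond order of 1.24 and a C1-N5 bond order of 1.59. The departing pair of nitrogens has an N6-N2 bond order of 2.33.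

How far have the bonds come? C3-N6 has covered 39% of the way to its product bond order, and N2-C7 has covered 38% of the way to its product bond order. The two breaking bonds have made 39% of their change in bond order on average. Along the path C3-N6 and N2-C7 change together. The structure has a synchronicity of 0.99 at the transition state. The blind forecast that the transition state would be early holds: the saddle point is early.

That leaves the energies. The level is M06-2X/def2-TZVP//B3LYP-D3(BJ)/def2-SVP in the gas phase and the energies are given in enthalpy, unless something else is named; a barrier is counted from the reactant at its lowest located minimum. For the whole step the calculation has a -38.9 kcal/mol reaction energy in enthalpy between the separate, relaxed molecules of the two sides at M06-2X/def2-TZVP//B3LYP-D3(BJ)/def2-SVP in the gas phase.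

Now the height of the climb. On the geometries optimised at B3LYP-D3(BJ)/def2-SVP, the saddle point's and those of the minima on both sides, the barrier in enthalpy above the reactant at its lowest located minimum in the gas phase comes to 5.7 kcal/mol at B3LYP-D3(BJ)/def2-SVP, 8.2 kcal/mol at M06-2X/6-311+G(d,p), 9.4 kcal/mol at ωB97M-V/def2-TZVP, 9.4 kcal/mol at ωB97X-D/def2-TZVP and 8.0 kcal/mol at M06-2X/def2-TZVP. The blind forecast of 30.0 kcal/mol for the barrier in enthalpy above the reactant at its lowest located minimum at M06-2X/def2-TZVP//B3LYP-D3(BJ)/def2-SVP in the gas phase came out 22.0 kcal/mol too high.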